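`CO[C:1](=[CH2:7])[O:3][CH2:4][C:9](c1ccc([N+](=O)[O-])cc1)=[CH2:5]`

C1 of the reactant bears a methoxy group, holds the methylene carbon C7 through a double bond and is joined to O3 by a single bond. From O3 a chain runs through the methylene carbon C4 to C9, and C9 bears a benzene ring with a nitro group in the para position as well as a double bond to the methylene carbon C5. The reaction as drawn is `CO[C:1](=[CH2:7])[O:3][CH2:4][C:9](c1ccc([N+](=O)[O-])cc1)=[CH2:5]>>CO[C:1]([CH2:7][CH2:5][C:9](c1ccc([N+](=O)[O-])cc1)=[CH2:4])=[O:3]`. As drawn, from left to right, this step is a Claisen-type [3,3]-sigmatropic rearrangement of an allyl vinyl or allyl aryl ether, sulfide or amine.

The drawing shows one bond formed and one broken: C7-C5 forms and O3-C4 breaks. C1-O3 rises to a double bond, and so does C4-C9, while C7-C1 and C9-C5 each drop to a single bond. In the product the methoxy group stays on C1, which now belongs to an ester group. C7 and C5 are adjacent methylene carbons between C1 and C9, and C4 has become the methylene end of the double bond on C9. The atoms C1, O3, C4, C9, C5 and C7 are the reacting atoms, and in the calculation they form a ring of six atoms at the transition state, lying roughly as in the boat form of cyclohexane, not as in its chair form.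

The level is B3LYP-D3(BJ)/def2-SVP in the gas phase, the energies are given in electronic energy and a barrier is counted from the minimum at the reactant end of the path, unless something else is named. Throughout, bond orders are Wiberg bond orders in the IAO basis. The atoms to watch along the path are C7 and C5, and with them O3 and C4. At 2% of the stretch of the path in which the bonds change, the electronic energy at B3LYP-D3(BJ)/def2-SVP in the gas phase is 9.9 kcal/mol above the minimum at the reactant end of the path, with C7-C5 at 2.82 Å (bond order 0.05), O3-C4 at 1.46 Å (0.88).

Where does the transition state lie? The transition state lies at 45% of the stretch of the path in which the bonds change. How high does it stand? The calculation gives a barrier of 20.0 kcal/mol in electronic energy above the minimum at the reactant end of the path at B3LYP-D3(BJ)/def2-SVP in the gas phase. Beside it stands a barrier of 26.2 kcal/mol in electronic energy above the minimum at the reactant end of the path at ωB97M-V/def2-TZVP//B3LYP-D3(BJ)/def2-SVP in the gas phase. How far have the forming and the breaking bond changed at this saddle point? The two forming and breaking bonds have made 37% of their change in bond order at the transition state, on average: by that measure (under 40% early, over 60% late) it is early; where it lies on the way, in per cent of the stretch, is another measure. Along the path the bonds change in one stage.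

On the product side of the transition state, the atoms to read are again C7, C5, O3 and C4. At 97% of the stretch of the path in which the bonds change, the electronic energy at B3LYP-D3(BJ)/def2-SVP in the gas phase is 16.0 kcal/mol below the minimum at the reactant end of the path, with C7-C5 at 1.64 Å (bond order 0.94), O3-C4 at 2.27 Å (0.06). The path goes on beyond the point at 97% of that stretch: the energy there is still 21.1 kcal/mol above the minimum at the product end of the path. The step comes out with a reaction energy that comes to -37.1 kcal/mol in electronic energy between the minima at the two ends of the path at B3LYP-D3(BJ)/def2-SVP in the gas phase.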